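Start at the reactant end, where the two partners are as drawn: `c1ccc([C:4]#[CH:5])nc1.C[S:1][OH:6]>>C[S@:1]([C:4](c1ccccn1)=[CH2:5])=[O:6]`.

As drawn, from left to right, this step is a syn addition of a sulfenic acid to an alkyne over five centres, giving the vinyl sulfoxide.

Reading the drawing. One partner is `[CH:5]#[C:4]c1ccccn1`: a pyridine ring with a triple bond attached at the carbon next to the ring nitrogen. C4 is the inner alkyne carbon, the one joined to the ring, and C5 is the terminal carbon, which carries its own hydrogen. The other partner is `C[S:1][OH:6]`: S1 carries a methyl group and O6, and O6 carries H6. In the drawn product, S1 is bonded to C4 and keeps both its methyl group and O6, while C5 has become a methylene end, holding its own hydrogen plus the former H6. So two bonds form, C4-S1 and C5-H6, and one breaks, O6-H6. C5-C4 drops to a double bond, and S1-O6 rises to a double bond. The pyridine ring and the methyl group change no bond in the drawing.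

Three things to settle on the way: where the transition state lies, how high it stands, and how the bond changes are timed against one another.

Conventions for everything below: unless the sentence names something else, read every energy as electronic energy at B3LYP-D3(BJ)/def2-SVP in the gas phase and every barrier as measured from the complex of the two partners. Also, bond orders are Wiberg bond orders in the IAO basis.

Look at H6, O6 and C5, then at C4 and S1. 2% into the stretch of the path in which the bonds change, the electronic energy at B3LYP-D3(BJ)/def2-SVP in the gas phase stands at 6.6 kcal/mol above the complex of the two partners; C5-H6 is 2.02 Å long (bond order 0.05), C4-S1 is 2.76 Å long (0.09), O6-H6 is 0.98 Å long (0.81).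

Where does the transition state lie? The transition state lies at 52% of the stretch of the path in which the bonds change. How far have the bond changes come there? Judged by how far the bond changes have come at the transition state, 29% on average (under 40% early, over 60% late), the transition state is early; the per cent of the stretch says where it lies on the way, which is another measure. How high does it stand? The climb comes out as a 10.3 kcal/mol barrier in electronic energy above the complex of the two partners at B3LYP-D3(BJ)/def2-SVP in the gas phase. Beside that stands a 13.9 kcal/mol barrier in electronic energy above the complex of the two partners at ωB97M-V/def2-TZVP//B3LYP-D3(BJ)/def2-SVP in the gas phase.

Which has come further at the transition state, C4-S1 or C5-H6? At the transition state, C4-S1 is further along than C5-H6. And C4-S1 against O6-H6? C4-S1 is further along than O6-H6 at the transition state. And O6-H6 against C5-H6? O6-H6 and C5-H6 are about equally far along at the transition state.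

Do O6-H6 and C5-H6 change together or one after the other along the path? Along the path O6-H6 and C5-H6 change together. Where does each bond reach the midpoint of its change? C4-S1 reaches half of its change at 56% of the stretch of the path in which the bonds change; C5-H6 reaches half of its change at 66% of that stretch; O6-H6 reaches half of its change at 66% of that stretch. Along the path the bonds change in one stage.

Now back to H6, the atom passing from O6 to C5, and to the contact of S1 with C4. 75% into the stretch of the path in which the bonds change, the electronic energy at B3LYP-D3(BJ)/def2-SVP in the gas phase stands at 0.6 kcal/mol below the complex of the two partners; C5-H6 is 1.15 Å long (bond order 0.74), C4-S1 is 2.18 Å long (0.65), O6-H6 is 1.53 Å long (0.18). The point at 75% of that stretch is not the path's end: its energy stands 20.8 kcal/mol above the minimum at the product end of the path. The full step carries a reaction energy that comes to -21.4 kcal/mol in electronic energy between the minima at the two ends of the path at B3LYP-D3(BJ)/def2-SVP in the gas phase.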